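The forecaster could see the drawn structures, the list of bonds that change, the method and the medium. It could see no energy, no distance and no bond order from the calculation. The starting material is `C[C:6](=O)[O:4][O:2][CH2:9][NH2:8]`, an acetyl group hung on one oxygen of a peroxide whose other oxygen carries an aminomethyl group. The products are `[O-:4][O+:2]=[CH2:9]` and `C[C:6](=O)[NH2:8]`. Reading the drawings, C6-N8 forms, C6-O4 breaks and C9-N8 breaks. The peroxide link itself stays in place. The reacting atoms N8, C9, O2, O4 and C6 make a ring of five atoms at the transition state.

From these structures the forecaster reasoned that the nitrogen reaches back to the acyl carbon while the acyl group leaves its oxygen. The forecaster judged that the ring size should be workable, but it thought that the electron flow would be demanding. It reasoned that the amine should attack readily and that O4 should leave the acyl carbon readily, so that the acyl transfer would be the cheap part. The forecaster held that the cost would sit in stretching the bond from the methylene carbon to nitrogen. With no surroundings to ease the developing charges, the barrier was guessed accordingly. On geometry, the forecaster expected both breaking bonds to be stretched at the top of the path. It reasoned that the acyl transfer would be advanced there, and it thought that the amine should have largely departed from the methylene carbon. With both cleavages advanced and charge separation already present, the forecaster expected a transition state that would look like the products.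

Now to what the calculation gives, geometry to begin with. The starting minimum has C6-O4 measuring 1.38 Å at the reactant end of the path and C9-N8 measuring 1.42 Å. At the saddle point the calculation gives 1.46 Å for C6-N8 and 2.36 Å for C6-O4 and 1.97 Å for C9-N8 at the transition state. For everything that concerns electrons, charges are IAO charges and bond orders are Wiberg bond orders in the IAO basis, at B3LYP-D3(BJ)/def2-SVP. By that count, C6-O4 stands at 85% of its change in bond order at the transition state, and C9-N8 stands at 61% of its change in bond order. For the new bond, C6-N8 stands at 77% of its change in bond order. Setting the two breaking bonds side by side, the bond order of C6-O4 at the transition state, 0.15, is smaller than that of C9-N8, 0.43. The bond that the drawings turn into a double bond appears in the calculation as C9-O2 with a bond order of 1.38 at the transition state. The leaving oxygen carries a charge of -0.19 e on O4 at the reactant end of the path and then a charge of -0.51 e on O4 at the transition state. As for the sequence, along the path C6-O4 and C6-N8 change together, and along the path C9-N8 lags behind C6-O4. All of this happens in a single pass over the saddle: the path runs in one stage.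

The remaining question is how high that saddle lies. On conventions, what follows is electronic energy at ωB97M-V/def2-TZVP on geometries from B3LYP-D3(BJ)/def2-SVP in the gas phase wherever nothing else is named, with each barrier counted from the minimum at the reactant end of the path. The calculation gives a 52.5 kcal/mol barrier in electronic energy above the minimum at the reactant end of the path at ωB97M-V/def2-TZVP//B3LYP-D3(BJ)/def2-SVP in the gas phase. Across the whole step it gives a reaction energy of 42.4 kcal/mol in electronic energy between the minima at the two ends of the path at ωB97M-V/def2-TZVP//B3LYP-D3(BJ)/def2-SVP in the gas phase.

The guesses can now be taken one at a time. On the height of the climb, the blind forecast of 38.0 kcal/mol for the barrier in electronic energy above the minimum at the reactant end of the path at ωB97M-V/def2-TZVP//B3LYP-D3(BJ)/def2-SVP in the gas phase came out 14.5 kcal/mol too low. On the bond from the acyl carbon to its oxygen, the blind forecast of 1.95 Å for C6-O4 at the transition state came out 0.41 Å too short. On the bond from the methylene carbon to nitrogen, the forecast of 2.05 Å for C9-N8 came out 0.08 Å too long, which counts as a hit. On the place of the saddle point along the path, the blind forecast that the transition state would be late holds: the transition state is late.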